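Which bonds change in the step `N#CC[C:6]#[N+:2][S-:8].c1csc([CH:7]=[O:5])c1>>N#CC[C:6]1=[N:2][S:8][O:5][C@@H:7]1c1cccs1`, how high is its barrier, and what margin belongs on a further step of its class?

The step drawn here, read from left to right, is a 1,3-dipolar cycloaddition of a nitrile sulfide to a carbonyl group. This way round is one of two ways in which these two partners could add; calculation alone does not settle which way such partners take in an experiment.

Two new bonds have to be made, C6-C7 and S8-O5, and two multiple bonds give up order: C7-O5 drops to a single bond, and C6-N2, drawn triple in the reactant, is drawn double in the product. The nitrile sulfide `N#CC[C:6]#[N+:2][S-:8]` is drawn as a chain of C6, N2 and S8, with the formal positive charge on N2 and the formal negative charge on the terminal atom S8. C6 bears a methylene group, and that methylene group carries a cyano group. The aldehyde `[O:5]=[CH:7]c1cccs1` has its carbonyl group in C7 and O5. C7 bears one hydrogen and is attached to a thiophene ring at the ring carbon next to the ring sulfur. New in the product `N#CC[C:6]1=[N:2][S:8][O:5][C@@H:7]1c1cccs1` is a five-membered ring of C6, N2, S8, O5 and C7, with no formal charges left on it. C7 now bears hydrogen, O5, C6 and the thiophene ring, and is a stereocentre as drawn.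

One level throughout, B3LYP-D3(BJ)/def2-SVP, geometries and harmonic frequencies included; 298.15 K, ideal gases at 1 atm each; in this class two molecules meet at the saddle point; each barrier is taken from the separated molecules. To the electronic barrier are added the changes in zero-point energy and thermal enthalpy and the entropy term, which is minus the temperature times the change in entropy. In electronic energy the barrier is 11.8 kcal/mol, in free energy 26.2 kcal/mol: this step's correction comes to +14.4 kcal/mol. The entropy term alone comes to +14.0 kcal/mol: at the saddle point two molecules move as one unit, and free motion has turned into vibration. In the 52 steps counted for this class the median correction is +13.8 kcal/mol, four in five from +12.3 kcal/mol to +15.1 kcal/mol; this step's correction lies inside that range. To estimate a further step of this class, add 13.8 kcal/mol to its electronic barrier and expect to be within 1.5 kcal/mol, as for at least four in five counted steps. Applied here the rule yields 25.6 kcal/mol, the calculation 26.2 kcal/mol; that leaves 0.6 kcal/mol, which is inside the margin.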